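Study notes, for my own later use: `O=[C:7]1[CH:9]=[C:3](c2ccccc2)[C@H:4]1C1OCCO1>>O=[C:7]=[CH:9]/[C:3](c1ccccc1)=[CH:4]/C1OCCO1`.

First thought on the two structures: the forecaster reasoned that the pi electrons would reorganize once C7-C4 let go, with C7 ending up as the central ketene carbon and C9 as the carbon next to it.

As drawn, from left to right, this step is an electrocyclic ring opening of a cyclobutenone to a vinylketene.

The reactant has a four-membered ring. C7 is the carbonyl carbon, C9 and C3 are the alkene carbons, and C4 is the saturated carbon carrying the acetal group. The phenyl group sits on C3. In the drawing, C7-C4 breaks, C7-C9 rises to a double bond, C9-C3 drops to a single bond and C3-C4 rises to a double bond.

On the height of the barrier the forecaster reasoned that much would depend on how well the breaking bond could overlap with the developing pi system. It thought a cyclobutenone should open more readily than a simple cyclobutene because the carbonyl carbon was already trigonal. It also argued that conjugation of the ketene with the new alkene should help. The phenyl group on C3 should conjugate with the transition state and lower the barrier a little. The forecaster judged that the acetal on C4 would rotate outward and neither cost nor gain much. It concluded that the barrier would come out somewhat below that of a bare cyclobutene.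

For the geometry the forecaster pictured C7-C4 stretched to a length suited to a step where bond breaking and pi formation would run together. The forecaster reasoned that the step would give back some free energy overall but would still have to pay for twisting the ring. It concluded that the transition state would be neither clearly early nor late but central.

Now the calculation. Barriers are counted from the minimum at the reactant end of the path; unless something else is named they are given in free energy (low modes after Grimme, 1 M), in the gas phase, at ωB97M-V/def2-TZVP//B3LYP-D3(BJ)/def2-SVP.

For this ring opening the calculation gives a barrier in free energy (low modes after Grimme, 1 M) above the minimum at the reactant end of the path at ωB97M-V/def2-TZVP//B3LYP-D3(BJ)/def2-SVP in the gas phase that comes to 26.9 kcal/mol.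

The blind forecast of 26.5 kcal/mol for the barrier in free energy (low modes after Grimme, 1 M) above the minimum at the reactant end of the path at ωB97M-V/def2-TZVP//B3LYP-D3(BJ)/def2-SVP in the gas phase was 0.4 kcal/mol too low, which counts as a hit.

The same path closes with a reaction energy of 5.0 kcal/mol in free energy (low modes after Grimme, 1 M) between the minima at the two ends of the path at ωB97M-V/def2-TZVP//B3LYP-D3(BJ)/def2-SVP in the gas phase. At this level the step is uphill between those minima, so the guess that it would give back some free energy overall does not hold.

Back to the breaking bond. The optimised structures have C7-C4 measuring 1.57 Å at the reactant end of the path, and then C7-C4 measuring 2.13 Å at the transition state.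

The forecast of 2.10 Å for C7-C4 was 0.03 Å too short, which counts as a hit.

On to the electronic side: the charges are IAO charges and the bond orders are of Wiberg's kind, in the IAO basis, at B3LYP-D3(BJ)/def2-SVP.

The transition state carries C7-C4 with a bond order of 0.41 at the transition state. Around the rest of the chain it shows C7-C9 with a bond order of 1.37, C3-C4 with a bond order of 1.29 and C9-C3 with a bond order of 1.33.

The two ends of the breaking bond are charged as well, with C7 with a charge of 0.38 e at the reactant end of the path and C4 with a charge of -0.19 e. The same atoms then show C7 with a charge of 0.39 e at the transition state and C4 with a charge of -0.27 e.

C7-C4 has covered 58% of the way to its product bond order.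

Along the path the bonds change in one stage.

The blind forecast that the transition state would be central holds: the transition state is central.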